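`[CH:9]#[N+:8][O-:2].O=C1C=CC(=O)N1C[CH:7]=[CH2:6]>>O=C1C=CC(=O)N1C[C@H:7]1[CH:9]=[N:8][O:2][CH2:6]1`

`Br[C:9]#[N+:8][O-:2].O=C1C=CC(=O)N1C[CH:7]=[CH2:6]>>O=C1C=CC(=O)N1C[C@H:7]1[C:9](Br)=[N:8][O:2][CH2:6]1`

Read from left to right, both reactions drawn here are of one class: each is a 1,3-dipolar cycloaddition of a nitrile oxide to an alkene.

The single change between the two structures stands on C9: the hydrogen member carries a hydrogen atom on that carbon, the bromo member a bromine atom. The hydrogen member is the reaction drawn first, the bromo member the one drawn second. In each, the nitrile oxide is a chain of three atoms, with C9 triple-bonded to N8, a formal positive charge on N8 and a formal negative charge on O2. Its partner is the same molecule in both members: a maleimide whose ring nitrogen bears an allyl group, with the alkene carbons C7 and C6 at the far end of that group. Two bonds form in each reaction, C9-C7 and O2-C6. C7-C6 drops to a single bond, and C9-N8 is drawn as a double bond in the product. C9 gains a bond, and the changed group sits directly on this reacting atom. Each product holds a new five-membered ring of C7, C9, N8, O2 and C6, with no formal charges. The group on C9 stays in place there, and the maleimide ring is drawn unchanged, linked through its methylene group to C7.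

The energies in both media rest on the geometries optimised in the gas phase; the zero of both barriers is the separated molecules; no lower barrier is named where the two lie within 1.0 kcal/mol; every barrier below is an electronic energy at B3LYP-D3(BJ)/def2-SVP. The barriers in the gas phase are 9.3 kcal/mol for the hydrogen member and 4.2 kcal/mol for the bromo member, a gap of 5.1 kcal/mol with the bromo member as the lower. The hydrogen member comes to a barrier of 12.6 kcal/mol in a conductor-like polarizable continuum model of acetonitrile, the bromo member to one of 6.5 kcal/mol; between the two lies a gap of 6.1 kcal/mol, the bromo member being the lower. From the gas phase to the conductor-like model of acetonitrile the hydrogen member's barrier moves by +3.3 kcal/mol and the bromo member's by +2.3 kcal/mol; taken as the bromo member's barrier less the hydrogen member's, the gap is -5.1 kcal/mol in the gas phase and -6.1 kcal/mol in the conductor-like model of acetonitrile, a move of 1.0 kcal/mol. With 781 pairs of 884 reactions of this class counted, the median size of a barrier's move is 1.6 kcal/mol, that of a gap's move 0.3 kcal/mol; 0.7 kcal/mol or less is the move of eight gaps in ten; among the 445 pairs with a called gap in the gas phase the order is the same in the conductor-like model of acetonitrile for 388, the other way round for 1 and too close to call for 56; the count takes in this pair too. Where a further pair of the class comes in, the gap in the conductor-like model of acetonitrile is usually found within 0.7 kcal/mol of the gap in the gas phase; the barriers themselves move at least twice as far: 1.6 kcal/mol in the median against 0.3 kcal/mol; these numbers leave aside how near the continuum model comes to the truth. This pair's own move of the gap, 1.0 kcal/mol, lies beyond the 0.7 kcal/mol that covers eight cases of ten; the order of the two holds, with the bromo member the lower in the gas phase as in the conductor-like model of acetonitrile.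

How often such an estimate holds was counted on some computed cases of the class; for further cases it may hold less often.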